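Let us begin with what is drawn on the board, `CC/[CH:2]=[CH:8]/[CH2:5][O:1][C:3](OC)=[CH2:9]`. C3 carries a methoxy group, it is bonded to O1, and it is doubly bonded to the methylene end C9. O1 is also bonded to C5, a methylene group next to C8, and C8 is doubly bonded to C2, which carries an ethyl group. The alkene C8-C2 is drawn trans.

We draw the arrows around these six atoms. C9-C2 forms and O1-C5 breaks. C3-O1 rises to a double bond and C5-C8 rises to a double bond, while C9-C3 drops to a single bond and C8-C2 drops to a single bond. Written out with its labels, the step is `CC/[CH:2]=[CH:8]/[CH2:5][O:1][C:3](OC)=[CH2:9]>>CC[C@H:2]([CH2:9][C:3](OC)=[O:1])[CH:8]=[CH2:5]`.

Here is the fork. Both paths make and break the very same bonds, and on each the reacting atoms form a ring of six atoms. They go by two names, chair and boat, and their products are drawn as `[CH2:5]=[CH:8][C@H:2](CC)[CH2:9][C:3](=[O:1])OC` and `[CH2:5]=[CH:8][C@@H:2](CC)[CH2:9][C:3](=[O:1])OC` respectively. These are mirror images, and the configuration drawn at C2 is arbitrary, since each path gives both from this achiral reactant.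

The forecaster reasoned that the chair would keep its two ends staggered with its partial bonds well aligned and little eclipsing among its substituents. The forecaster pictured the boat with the two ends of the forming ring over one another. It reasoned that C9 and C3 would eclipse the allylic fragment in the boat. The forecaster judged that the ethyl group on C2 and the methoxy group on C3 would offer nothing to reverse this preference. The forecaster expected that the chair barrier would lie below the boat barrier, and it also guessed how wide that gap would be.

The level is ωB97M-V/def2-TZVP//B3LYP-D3(BJ)/def2-SVP in the gas phase and the energies are given in electronic energy, unless something else is named; a barrier is counted from the reactant at its lowest located minimum. On the order of the two barriers, the blind forecast that the chair path would have the lower barrier holds: the barrier in electronic energy above the reactant at its lowest located minimum at ωB97M-V/def2-TZVP//B3LYP-D3(BJ)/def2-SVP in the gas phase on the boat path, 27.2 kcal/mol, is higher than that on the chair path, 24.8 kcal/mol. The blind forecast of 4.0 kcal/mol for the gap by which the chair path would lie below the other, both barriers taken in electronic energy above the reactant at its lowest located minimum at ωB97M-V/def2-TZVP//B3LYP-D3(BJ)/def2-SVP in the gas phase, came out 1.6 kcal/mol too large, which counts as a hit.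

Side by side on the board, the barrier in electronic energy above the reactant at its lowest located minimum at ωB97M-V/def2-TZVP//B3LYP-D3(BJ)/def2-SVP in the gas phase of the boat path lies 2.4 kcal/mol above that of the chair path, and the chair path is favoured over the boat path, of the paths computed. The two products come next, and the reaction energy in electronic energy between the separate, relaxed molecules of the two sides at ωB97M-V/def2-TZVP//B3LYP-D3(BJ)/def2-SVP in the gas phase on the chair path, -35.0 kcal/mol, and that on the boat path, -35.0 kcal/mol, are about the same. A second pair of numbers goes on the board as well: the barrier in electronic energy above the reactant at its lowest located minimum at B3LYP-D3(BJ)/def2-SVP in the gas phase on the boat path, 22.0 kcal/mol, is higher than that on the chair path, 20.1 kcal/mol.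

We turn now to the transition states themselves. Bond orders are Wiberg bond orders in the IAO basis and charges are IAO charges, at B3LYP-D3(BJ)/def2-SVP. On the chair path the optimised structure has 2.47 Å for C9-C2 and 1.87 Å for O1-C5 at the chair transition state, and at the chair transition state, O1-C5 is further along than C9-C2. On the boat path we find 2.56 Å for C9-C2 and 1.90 Å for O1-C5 at the boat transition state, and at the boat transition state, O1-C5 is further along than C9-C2. Along the path, the transition state is early in both paths. Next we lay the two saddle points over one another, and the two paths are about the same in the O1-C5 distance, the charge on C9, the charge on O1, the charge on C5 and the charge on C2, all at the transition state. For the forming bond, C9-C2 at the chair transition state, 2.47 Å, is shorter than that bond at the boat transition state, 2.56 Å.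

Does this distance go along with the barrier here?

In this pair the lower barrier in electronic energy above the reactant at its lowest located minimum at ωB97M-V/def2-TZVP//B3LYP-D3(BJ)/def2-SVP in the gas phase goes with the shorter C9-C2 distance at the transition state.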